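The bonds to make and break can be read straight off the drawing: `COC(=O)[c:4]1c(=O)o[cH:6][cH:2][cH:9]1.CCS[CH:5]=[CH2:7]>>CCS[C@@H:5]1[C@@H:6]2OC(=O)[C@@:4](C(=O)OC)([CH:9]=[CH:2]2)[CH2:7]1`. C4-C7 is one new bond and C6-C5 is the other. C7-C5 drops to a single bond, and so do C4-C9 and C2-C6, while C9-C2 rises to a double bond. The drawing shows no bond coming apart completely. The ring oxygen and the carbonyl carbon beside it stay where they are and end up as a bridge between C4 and C6. The ester group stays on C4, which becomes a quaternary carbon, and the ethylthio group stays on C5.

As drawn, from left to right, this step is a Diels-Alder reaction of a 2-pyrone with an alkene.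

A paper usually quotes one barrier at one level, and that is the figure a synthetic chemist carries away. How high is the barrier for this step? How much does the figure depend on the level used? And what does the reaction energy come to?

The saddle point and the minima on both sides were optimised at B3LYP-D3(BJ)/def2-SVP in the gas phase, and each further level is a single point on those optimised structures. Unless something else is named, an energy here is an electronic energy at B3LYP-D3(BJ)/def2-SVP in the gas phase, and a barrier is counted from the separated molecules. The level of the optimisation gives this step a 16.5 kcal/mol barrier in electronic energy above the separated molecules at B3LYP-D3(BJ)/def2-SVP in the gas phase.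

Now the single points, one at a time. The first gives the step a 29.1 kcal/mol barrier in electronic energy above the separated molecules at B3LYP/6-31G(d)//B3LYP-D3(BJ)/def2-SVP in the gas phase. Next in line, on the same basis set, comes a 16.6 kcal/mol barrier in electronic energy above the separated molecules at B3LYP-D3(BJ)/6-31G(d)//B3LYP-D3(BJ)/def2-SVP in the gas phase. A third single point on that basis set brings a 17.7 kcal/mol barrier in electronic energy above the separated molecules at M06-2X/6-31G(d)//B3LYP-D3(BJ)/def2-SVP in the gas phase. Its partner on a further basis set delivers a 21.5 kcal/mol barrier in electronic energy above the separated molecules at M06-2X/def2-TZVP//B3LYP-D3(BJ)/def2-SVP in the gas phase. The last, back on the basis set of the optimisation, has a 13.6 kcal/mol barrier in electronic energy above the separated molecules at PBE0-D3(BJ)/def2-SVP//B3LYP-D3(BJ)/def2-SVP in the gas phase.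

What about the two ends of the step, the separate starting molecules and the bridged product `CCS[C@H]1C[C@]2(C(=O)OC)C=C[C@H]1OC2=O`? The level of the optimisation has a reaction energy in electronic energy between the separate, relaxed molecules of the two sides at B3LYP-D3(BJ)/def2-SVP in the gas phase that comes to -24.5 kcal/mol. The first single point shows a reaction energy in electronic energy between the separate, relaxed molecules of the two sides at B3LYP/6-31G(d)//B3LYP-D3(BJ)/def2-SVP in the gas phase that comes to -12.6 kcal/mol. The second brings a reaction energy in electronic energy between the separate, relaxed molecules of the two sides at B3LYP-D3(BJ)/6-31G(d)//B3LYP-D3(BJ)/def2-SVP in the gas phase that comes to -24.4 kcal/mol. The third reports a reaction energy in electronic energy between the separate, relaxed molecules of the two sides at M06-2X/6-31G(d)//B3LYP-D3(BJ)/def2-SVP in the gas phase that comes to -30.7 kcal/mol. The fourth shows a reaction energy in electronic energy between the separate, relaxed molecules of the two sides at M06-2X/def2-TZVP//B3LYP-D3(BJ)/def2-SVP in the gas phase that comes to -24.3 kcal/mol. The last has a reaction energy in electronic energy between the separate, relaxed molecules of the two sides at PBE0-D3(BJ)/def2-SVP//B3LYP-D3(BJ)/def2-SVP in the gas phase that comes to -34.0 kcal/mol.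

Back to the barrier: how far does each single point stand from the figure at the level of the optimisation? Taking them in the same sequence, going from B3LYP-D3(BJ)/def2-SVP to B3LYP/6-31G(d)//B3LYP-D3(BJ)/def2-SVP, in electronic energy in the gas phase, raises the barrier, counted from the separated molecules, by 12.6 kcal/mol. For the second, going from B3LYP-D3(BJ)/def2-SVP to B3LYP-D3(BJ)/6-31G(d)//B3LYP-D3(BJ)/def2-SVP, in electronic energy in the gas phase, moves the barrier, counted from the separated molecules, by 0.2 kcal/mol, which counts as about the same. For the third, going from B3LYP-D3(BJ)/def2-SVP to M06-2X/6-31G(d)//B3LYP-D3(BJ)/def2-SVP, in electronic energy in the gas phase, raises the barrier, counted from the separated molecules, by 1.2 kcal/mol. For the fourth, going from B3LYP-D3(BJ)/def2-SVP to M06-2X/def2-TZVP//B3LYP-D3(BJ)/def2-SVP, in electronic energy in the gas phase, raises the barrier, counted from the separated molecules, by 5.0 kcal/mol. And for the last, going from B3LYP-D3(BJ)/def2-SVP to PBE0-D3(BJ)/def2-SVP//B3LYP-D3(BJ)/def2-SVP, in electronic energy in the gas phase, lowers the barrier, counted from the separated molecules, by 2.9 kcal/mol.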